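How does the step `N#C/[CH:3]=[CH:6]/[CH2:5]CO>>N#C[CH:3]1[CH2:6][CH:5]1CO` run, bond by bond, and how high is its climb?

Start with what the drawing shows. The cyano group sits on C3, and C3 is double-bonded to C6. C6 is joined to C5, which carries the hydroxymethyl group and the hydrogen H5. On the right side of the arrow, C3, C5 and C6 make a ring of three carbons, with the cyano group still on C3 and the hydroxymethyl group still on C5, while the former H5 now sits on C6. So two bonds form, C6-H5 and C5-C3, one bond breaks, C5-H5, and C3-C6 drops to a single bond. C5 and C6 are neighbours, so H5 has to pass from one carbon to the carbon next to it.

Take first what a forecaster would make of these structures. The forecaster reasoned that C5-H5 would break first, and that only then would C3-C6 loosen enough to take the new bond from C5. The forecaster pictured two stages through a single saddle, with the hydrogen migration first and the collapse of C5 onto C3 second. The forecaster argued that trading a conjugated alkene for a three-membered ring would be strongly uphill. That penalty should place the transition state late, with H5 largely transferred. The barrier should be high, with only modest help from the cyano group.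

Now let us put numbers on the path. Energies are given in electronic energy at B3LYP-D3(BJ)/def2-SVP in the gas phase, unless something else is named, and a barrier is counted from the minimum at the reactant end of the path. The bond orders are of Wiberg's kind, in the IAO basis and the charges are IAO charges.

Where does the transition state lie? The transition state comes at 23% of the stretch of the path in which the bonds change. The atoms to watch there are C5, C3 and H5: 23% into the stretch of the path in which the bonds change, the electronic energy at B3LYP-D3(BJ)/def2-SVP in the gas phase stands at 95.6 kcal/mol above the minimum at the reactant end of the path; C6-H5 is 1.99 Å long (bond order 0.04), C5-C3 is 1.85 Å long (0.55), C5-H5 is 1.10 Å long (0.88). On the position of the transition state, the blind forecast that the transition state would be late does not hold: judged by how far the bond changes have come at the transition state, 23% on average (under 40% early, over 60% late), the transition state is early; the per cent of the stretch says where it lies on the way, which is another measure. Bond by bond, C5-C3 is further along than C5-H5 at the transition state, and at the transition state, C5-H5 and C6-H5 are about equally far along.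

How high is the climb to it? The calculation finds a barrier in electronic energy above the minimum at the reactant end of the path at ωB97M-V/def2-TZVP//B3LYP-D3(BJ)/def2-SVP in the gas phase that comes to 91.3 kcal/mol. Alongside it stands a barrier in electronic energy above the minimum at the reactant end of the path at B3LYP-D3(BJ)/def2-SVP in the gas phase that comes to 95.6 kcal/mol. The blind forecast of 68.0 kcal/mol for the barrier in electronic energy above the minimum at the reactant end of the path at B3LYP-D3(BJ)/def2-SVP in the gas phase came out 27.6 kcal/mol too low.

Do the bonds change together or one after the other? Along the path C5-C3 changes before C6-H5. The blind forecast that C5-H5 would change before C5-C3 along the path does not hold: along the path C5-H5 lags behind C5-C3. Take the ring bond: C5-C3 reaches half of its change at 19% of the stretch of the path in which the bonds change. On H5, C5-H5 reaches half of its change at 89% of that stretch, and C6-H5 reaches half of its change at 89% of that stretch. For the overall course of the path, the blind forecast that the path would run in two stages holds: the path runs in two stages through a single transition state, with no minimum between them.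

Now look once more at H5, C5 and C6: 98% into the stretch of the path in which the bonds change, the electronic energy at B3LYP-D3(BJ)/def2-SVP in the gas phase stands at 68.9 kcal/mol above the minimum at the reactant end of the path; C6-H5 is 1.14 Å long (bond order 0.80), C5-C3 is 1.50 Å long (0.98), C5-H5 is 1.58 Å long (0.13). The point at 98% of that stretch is not the path's end: its energy stands 60.5 kcal/mol above the minimum at the product end of the path. The step carries a reaction energy of 8.4 kcal/mol in electronic energy between the minima at the two ends of the path at B3LYP-D3(BJ)/def2-SVP in the gas phase.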